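`COC[CH2:3][OH:7].CC(C)[CH:1]=[O:6]>>COC[CH:3]=[O:7].CC(C)[CH2:1][OH:6]`

`COC[CH2:3][OH:7].C[CH:1]=[O:6]>>COC[CH:3]=[O:7].C[CH2:1][OH:6]`

As drawn, from left to right, either reaction is an uncatalysed transfer of two hydrogens from an alcohol to a carbonyl group.

The one change between the two structures is the group on C1: the isopropyl member carries an isopropyl group there, the methyl member a methyl group. That group is bonded directly to C1, an atom that gains a bond in the reaction. The carbonyl partner is isobutyraldehyde in the isopropyl member and acetaldehyde in the methyl member. Each has C1 double-bonded to O6, with one hydrogen on C1. The alcohol is methoxyethanol in both members: a methoxy group at one end of a two-carbon chain, and at the other end C3, which bears the hydroxyl group. C3 carries H3, and the hydroxyl oxygen O7 carries H7. The same bonds change in both members. H3-C3 breaks and H3-C1 forms; O7-H7 breaks and H7-O6 forms. C3-O7 rises to a double bond and C1-O6 drops to a single bond. The alcohol ends as methoxyacetaldehyde in both members. The carbonyl partner ends as isobutanol in the isopropyl member and as ethanol in the methyl member.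

No lower barrier is named where the two lie within 1.0 kcal/mol; one set of geometries, from B3LYP-D3(BJ)/def2-SVP, serves both levels; every barrier below is an electronic energy in the gas phase; both members' barriers are counted from the separated molecules. At B3LYP-D3(BJ)/def2-SVP, the isopropyl member has a barrier of 20.5 kcal/mol and the methyl member one of 22.2 kcal/mol; the isopropyl member's is the lower by 1.7 kcal/mol. The barriers at B3LYP-D3(BJ)/def2-TZVP are 25.5 kcal/mol for the isopropyl member and 26.7 kcal/mol for the methyl member; between the two lies a gap of 1.2 kcal/mol, the isopropyl member being the lower. Going from B3LYP-D3(BJ)/def2-SVP to B3LYP-D3(BJ)/def2-TZVP, the barrier of the isopropyl member moves by +5.0 kcal/mol, that of the methyl member by +4.5 kcal/mol: the gap (the methyl member's barrier less the isopropyl member's) goes from +1.7 kcal/mol to +1.2 kcal/mol and so moves by 0.5 kcal/mol. With 250 pairs of 226 reactions of this class counted, a barrier's move has a median size of 5.5 kcal/mol, a gap's move one of 0.4 kcal/mol, and eight of ten gaps move by no more than 0.8 kcal/mol; the order that is called at B3LYP-D3(BJ)/def2-SVP, in 136 pairs, stands at B3LYP-D3(BJ)/def2-TZVP in 104, is turned round in none and is too close to call in 32; this pair is among those counted. Should a further pair of this class come up, carry the gap over from B3LYP-D3(BJ)/def2-SVP to B3LYP-D3(BJ)/def2-TZVP unchanged and allow 0.8 kcal/mol, which covers eight cases of ten; the barriers themselves move at least twice as far: 5.5 kcal/mol in the median against 0.4 kcal/mol; these numbers are on the change of level alone, not on how true either level is. For this pair the gap's move is 0.5 kcal/mol: within the 0.8 kcal/mol of eight in ten; and the order stands: the lower barrier is the isopropyl member's at B3LYP-D3(BJ)/def2-SVP and at B3LYP-D3(BJ)/def2-TZVP.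

How often such an estimate holds was counted on some computed cases of the class; for further cases it may hold less often.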